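`[Pd+:1]<-1(<-[P:4](C(C)C)(CC[P:3]1(C(C)C)C(C)C)C(C)C)[CH2:6][CH2:5]c1c(c(Cl)cc(c1)/C(=N\[H])N)OCc1ccc(cc1)/C(=N/[H])N`

My organic partner is a two-carbon chain, held on Pd1 through its end carbon C6. C5 carries H5 and an aryl ring. That six-membered ring bears a chlorine, an amidine and an ether arm, and the arm ends in a second ring with its own amidine. The step reads: `[Pd+:1]<-1(<-[P:4](C(C)C)(CC[P:3]1(C(C)C)C(C)C)C(C)C)[CH2:6][CH2:5]c1c(c(Cl)cc(c1)/C(=N\[H])N)OCc1ccc(cc1)/C(=N/[H])N>>[PdH+:1]<-1<-2(<-[CH:5](c3c(OCc4ccc(/C(=N/[H])N)cc4)c(Cl)cc(c3)/C(N)=N\[H])=[CH2:6]1)<-[P:4](CC[P:3]2(C(C)C)C(C)C)(C(C)C)C(C)C`. What happens here is the loss of a beta hydrogen from a cationic palladium alkyl to the metal. I mark the bonds in play. By the drawing, Pd1-H5 forms, and C5-H5 breaks; C5 joins Pd1 as part of the bound alkene. A neural network potential named OrbMol v2 provided coordinates and energies. What else sits on Pd1? The ligands on Pd1 at the start include bis(diisopropylphosphino)ethane. At the start H5 and C5 are held by Pd1 in an agostic contact that is not drawn. The system is a singly charged cation, computed without a counterion. A blind forecast came first, and it saw the structures, the kind of step and a remark on the starting form, and no number.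

The forecaster saw H5 already leaning in on the cationic metal, with C5 touching it too, and reasoned that much of the approach was paid for, leaving a short slide of H5 from C5 to Pd1 over a small barrier. The positive charge, it judged, made the metal electrophilic, which strengthened the agostic hold and helped the metal accept the hydride. It took the chelating diphosphine as a strong donor that supported the hydride, yet it counted a cost in placing that hydride opposite a phosphorus. It thought the isopropyl groups mildly favoured the alkene arrangement, though the aryl group still had to rotate into a side-on position. It reasoned that the alkene C5-C6 gained conjugation with the aryl ring, which helped offset the lost carbon-hydrogen bond, while the alkoxy group, the chlorine and the distant amidines mattered little. It concluded that the step ran slightly uphill, with a fairly late saddle point, Pd1-H5 near a true hydride length and C5-H5 well stretched.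

Now I open the calculation and follow the moving hydrogen. C5-H5 is 1.19 Å at the outset and 1.69 Å at the top. For C5-H5 at the transition state the guess stood at 1.50 Å, 0.19 Å too short. Pd1-H5 is 1.58 Å at the top and 1.56 Å at the finish. The guess of 1.63 Å for Pd1-H5 in the transition structure lay 0.05 Å too long. Next I check the chain and its contacts. Pd1-C5 is 2.33 Å at the outset and 2.27 Å at the top. Pd1-C6 is 2.05 Å at the outset, 2.16 Å at the top and 2.32 Å at the finish. At the outset C6-C5 is 1.49 Å, at the top 1.41 Å, at the finish 1.36 Å. Then I turn to the two phosphorus atoms. At the outset Pd1-P3 is 2.25 Å, at the top 2.33 Å, at the finish 2.38 Å. Pd1-P4 is 2.35 Å at the outset, 2.30 Å at the top and 2.25 Å at the finish. On Pd1, C6 lies opposite P4 at the start and the former H5 opposite P3 at the end; forms with the ligands rearranged were not examined. OrbMol v2 imitates ωB97M-V/def2-TZVPD; a small network taught at this level on like steps corrected its electronic energies. I am ready for the energies. The measure is gas-phase electronic energy, from the starting minimum. I find a climb of 4.2 kcal/mol to the saddle point. The barrier rests on one initial conformer. The guess for the barrier, 4.5 kcal/mol, turned out 0.3 kcal/mol too high. The end lies 1.5 kcal/mol above the start. For the end minus the start the guess, 1.5 kcal/mol, equals what was computed. Two cautions stay with me. In one direction, forward or back, the barrier is near the error of the method. Electronic energies hold no zero-point energy, while a hydrogen moves in this step.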